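`c1c(S([NH:7][C@@H:6]2[CH2:5][C@@H:8]([CH2:1][CH2:4][CH2:3]2)[NH2:2])(=O)=O)ccc(c1Cl)NC(=O)[C@](C)(C(F)(F)F)O`

The part that moves is the saturated carbon ring C6-C3-C4-C1-C8-C5, and here it is with everything it carries: `c1c(S([NH:7][C@@H:6]2[CH2:5][C@@H:8]([CH2:1][CH2:4][CH2:3]2)[NH2:2])(=O)=O)ccc(c1Cl)NC(=O)[C@](C)(C(F)(F)F)O`

The origin of the energies and structures is a neural network potential, OrbMol v2.

Start at C6, which holds the sulfonamide nitrogen N7. From N7 the chain runs through the sulfonyl group to a benzene ring with a chlorine on it. Opposite the sulfonyl group, that benzene ring bears an amide nitrogen, and the amide carbonyl leads to a carbon bearing hydroxyl, methyl and trifluoromethyl groups. All of that stays outside the moving part. Now go round the ring: C8 holds the free amine N2, and C5 is the lone methylene between C6 and C8. C3, C4 and C1 form the bare arc on the far side.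

The motion is a cyclohexane ring moving out of its chair.

The drawing leaves the rest open. How do both nitrogens stand on the ring at the start? What shape does the ring reach at the end of the step? How deep is the puckering along the way, and how high does the barrier lie?

In the chair, N7 on C6 is axial and N2 on C8 is axial. Whether this chair is the lower of the two was not computed.

The potential mimics ωB97M-V/def2-TZVPD.

A chair lies at the start and a twist-boat at the end. The ring's puckering amplitude is 0.56 Å in the chair, 0.57 Å at the top of the barrier and 0.77 Å in the twist-boat.

Gas-phase electronic energy is meant, counted from the first minimum.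

Leaving the chair costs a barrier of 10.6 kcal/mol.

The path was followed from one initial conformer.

The step ends 5.4 kcal/mol above its start. The ring in the twist-boat faces a return barrier of 5.2 kcal/mol.

This is the first leg of a ring inversion; the way on to the other chair was not computed.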